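`Br/[CH:1]=[CH:5]/[CH:9]=[CH2:3].O=C1C[C:2](=[CH2:8])C(=O)O1`

Change the group on C1 of a diene four ways: which quantity moves along with the barrier of its cycloaddition?

Let us draw the bromo member on the board and read it. The diene `C=C/C=C/Br` meets the dienophile `C=C1CC(=O)OC1=O`, and with labels on the reacting atoms the reaction runs `Br/[CH:1]=[CH:5]/[CH:9]=[CH2:3].O=C1C[C:2](=[CH2:8])C(=O)O1>>O=C1C[C@:2]2(C(=O)O1)[CH2:3][CH:9]=[CH:5][C@H:1](Br)[CH2:8]2`. Two bonds form, C3-C2 and C1-C8. C3 is the methylene end of the diene, and C1 is its other end, the carbon with the group. In the dienophile, C8 is the methylene carbon outside the ring, and C2 is the ring carbon double-bonded to it. In the same step, C3-C9 drops to a single bond, C5-C1 drops to a single bond, C2-C8 drops to a single bond, and C9-C5 rises to a double bond. In every member the reacting atoms form a ring of six atoms at the transition state: C1, C5, C9, C3, C2 and C8.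

The drawn product `O=C1C[C@@:2]2([CH2:3][CH:9]=[CH:5][C@H:1](Br)[CH2:8]2)C(=O)O1` is a spiro compound: a six-membered carbon ring shares one carbon with the five-membered ring of the dienophile. That shared carbon is C2. C1 keeps the group and is now bonded to C5 and C8.

Now the four members. The dienophile stays as it is, and the diene is `[CH2:3]=[CH:9]/[CH:5]=[CH:1]/Br` in the bromo member, `[CH2:3]=[CH:9]/[CH:5]=[CH:1]/F` in the fluoro member, `[CH2:3]=[CH:9]/[CH:5]=[CH:1]/C` in the methyl member and `[CH2:3]=[CH:9]/[CH:5]=[CH:1]/SC` in the methylthio member. The group that varies sits directly on a reacting atom, C1, the carbon that takes up C8. C3, at the other end of the diene, lies three bonds away from C1. Sorted by the atom bound to C1, we have two halogens, bromine and fluorine, then a carbon in the methyl member and a sulfur in the methylthio member. That sulfur carries a methyl group of its own. Do the barriers sort along those lines? How far apart do they lie?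

We need a convention for the energies on this board: unless something else is named, an energy here is an electronic energy at ωB97M-V/def2-TZVP on geometries from B3LYP-D3(BJ)/def2-SVP in the gas phase, and a barrier is counted from the separated molecules. For the four dienes, in rising order of the barrier in electronic energy above the separated molecules at ωB97M-V/def2-TZVP//B3LYP-D3(BJ)/def2-SVP in the gas phase: the methyl member, 16.3 kcal/mol, and the methylthio member, 16.5 kcal/mol, and the fluoro member, 16.8 kcal/mol, and the bromo member, 17.2 kcal/mol, about the same. The four barriers span a range of 0.9 kcal/mol between the lowest and the highest value of the barrier in electronic energy above the separated molecules at ωB97M-V/def2-TZVP//B3LYP-D3(BJ)/def2-SVP in the gas phase in the series.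

Now one quantity at a time, beginning with the energy of the whole reaction. How does it run across the members? Setting products against reactants, in rising order of the reaction energy in electronic energy between the separate, relaxed molecules of the two sides at ωB97M-V/def2-TZVP//B3LYP-D3(BJ)/def2-SVP in the gas phase: the fluoro member, -49.3 kcal/mol, and the bromo member, -49.0 kcal/mol, about the same; the methylthio member, -46.1 kcal/mol; the methyl member, -45.0 kcal/mol.

Let us leave those two orders side by side and turn to the transition state itself. A second convention goes up here: bond orders are Wiberg bond orders in the IAO basis and charges are IAO charges, at B3LYP-D3(BJ)/def2-SVP. Take the new bond at the end of the diene that bears no group. What distance does it have in each member? The optimised structures give a C3-C2 distance of 2.41 Å at the transition state of the bromo member and a C3-C2 distance of 2.45 Å at the transition state of the fluoro member. Alongside them stand a C3-C2 distance of 2.43 Å at the transition state of the methyl member and a C3-C2 distance of 2.34 Å at the transition state of the methylthio member.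

How far has each new bond come, then? Going round the board in the sequence we began with, C3-C2 has made 28% of its change in bond order at the transition state of the bromo member, and C1-C8 has made 42% of its change in bond order. Then C3-C2 has made 27% of its change in bond order at the transition state of the fluoro member, and C1-C8 has made 42% of its change in bond order. For that structure, at the transition state of the fluoro member, C1-C8 is further along than C3-C2. Turning to the carbon group, C3-C2 has made 28% of its change in bond order at the transition state of the methyl member, and C1-C8 has made 44% of its change in bond order. The calculation has it that C1-C8 is further along than C3-C2 at the transition state of the methyl member. With sulfur on C1, C3-C2 has made 32% of its change in bond order at the transition state of the methylthio member, and C1-C8 has made 43% of its change in bond order. As for the place of the saddle point on the path, the transition state is early in all four members.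

One atom remains: C1 itself, the carbon whose neighbour changes from member to member. What charge does it hold at the saddle point? Across the series, in rising order of the charge on C1 at the transition state: the methylthio member, -0.21 e; the bromo member, -0.17 e; the methyl member, -0.08 e; the fluoro member, 0.19 e.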